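`C[C@@:1](N)([OH:6])[C@@H:2](C)[OH:7]`

The bonds to be made and broken all join C1 or C2 to O6 or O7 in `C[C@@:1](N)([OH:6])[C@@H:2](C)[OH:7]>>C[C@:1](N)([OH:7])[C@H:2](C)[OH:6]`. Two carbon-oxygen bonds form and two carbon-oxygen bonds break: this pattern the step shares with the other members of its class, steps that start from one molecule, all from two public data sets, all recomputed alike. The sorting looks at the changing bonds and at which of them share an atom, at nothing beyond in the molecule; the members hold up to 9 non-hydrogen atoms.

The reactant is a single neutral open-chain molecule: four carbons in a row, with a methyl group at each end and C1 bonded to C2 in the middle. C1 carries a methyl group, an amino group, the hydroxyl oxygen O6 and C2, and it has no hydrogen of its own. C2 carries one hydrogen, the other methyl group, the hydroxyl oxygen O7 and C1. Both C1 and C2 are stereocentres as drawn, and the amino group shares its carbon with O6. Each oxygen starts with a single bond to carbon and a single bond to hydrogen. At C1, C1-O6 breaks and C1-O7 forms; at C2, C2-O7 breaks and C2-O6 forms. At the saddle point, C1, O6, C2 and O7 form a ring of four atoms. In the product, C1 bears O7 beside its amino group and C2 bears O6 beside its hydrogen. The stereo marks at both carbons are reversed in the drawing, and `C[C@@H](O)[C@](C)(N)O` and `C[C@H](O)[C@@](C)(N)O` are mirror images of one another.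

Geometries from B3LYP-D3(BJ)/def2-SVP; on them electronic energies in the gas phase, barriers from the minimum at the reactant end of the path. -0.4 kcal/mol: by so much this step's barrier moves from B3LYP/def2-SVP, 78.5 kcal/mol, to B3LYP-D3(BJ)/def2-SVP, 78.1 kcal/mol. That move has a median of -0.3 kcal/mol in its class (127 steps computed alike) and runs from -0.6 kcal/mol to 0.0 kcal/mol in eight of ten: this step lies inside that span. The class's median move is small, -0.3 kcal/mol, so it is the allowance that counts; for a next step of this class computed alike, add the class's median to its barrier at B3LYP/def2-SVP and allow 0.3 kcal/mol either way for the barrier at B3LYP-D3(BJ)/def2-SVP: of the steps counted, eight of ten or more bear that out. If nothing is added, this step's barrier at B3LYP/def2-SVP is 0.4 kcal/mol off the one at B3LYP-D3(BJ)/def2-SVP; the class's median added gives a sum of 78.2 kcal/mol, 0.1 kcal/mol away: within the allowance. The 127 steps counted include this step.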